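`c1cccc(N2CC[N:2](Cc3c4ccccc4[nH]c3C#N)CC2)c1.C([CH2:7][Br:9])=C`

At the transition state of this step, how much of N2-C7 has formed and how much of C7-Br9 is left?

The step as drawn: `c1cccc(N2CC[N:2](Cc3c4ccccc4[nH]c3C#N)CC2)c1.C([CH2:7][Br:9])=C>>C([N+:2]1(CCN(c2ccccc2)CC1)[CH2:7]C=C)c1c(C#N)[nH]c2c1cccc2.[Br-:9]`

Left side. The substrate is an indole with a cyano group on the carbon next to the ring nitrogen that bears hydrogen, and a methylene on the neighbouring carbon. That methylene carries a six-membered ring through one of the ring's nitrogens, and the ring's other nitrogen bears a phenyl group. The ring nitrogen on the methylene is N2. The substrate holds four nitrogens, and N2 is the one drawn as reacting. It has three carbon neighbours and no hydrogen. In the allyl bromide, C7 is a methylene with Br9 on one side and a vinyl group on the other.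

Right side. N2 carries four carbon groups and a formal positive charge, and Br9 stands alone as bromide. So N2-C7 forms and C7-Br9 breaks. The cyano, phenyl and vinyl groups stay as drawn.

What happens here is a displacement of halide from an alkyl halide by a tertiary amine.

Open questions for the transition state: how stretched is C7-Br9, how close are N2 and C7, and which way has charge moved between the two partners? For reference, the allyl bromide has a C7-Br9 distance of 1.96 Å at the reactant end. The saddle point shows lengths of 1.99 Å for N2-C7 and 2.59 Å for C7-Br9 in the transition state. The product has N2-C7 at 1.52 Å at the path's product end.

Back to the opening question. A note for later: Wiberg bond orders and charges were computed with GFN2-xTB. The computation shows N2-C7 with a bond order of 0.35 at the transition state, beside C7-Br9 with a bond order of 0.43.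

Which partner gives electrons? The substrate has given up charge at the saddle point, and the allyl bromide has taken up charge at the saddle point.

Last open item: what is the barrier? Energy convention for these notes: gas-phase free energy (Grimme's treatment of low modes, at 298 K and 1 atm) is meant, measured from the separated molecules, unless said otherwise. Energies and geometries stem from OrbMol v2 (a neural network potential). This step has a barrier of 36.9 kcal/mol. The path was followed from one initial conformer. The potential mimics ωB97M-V/def2-TZVPD.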